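For `O=[C:2]=[CH:8]Cl.CC[C:3](C)=[C:1]=O>>CC[C@@:3]1(C)[C:2](=O)[C@H:8](Cl)[C:1]1=O` the bond list is this: C8-C1 and C2-C3 form, C8-C2 and C3-C1 each drop to a single bond. The step drawn here, read from left to right, is a [2+2] cycloaddition of two ketenes to a cyclobutane-1,3-dione.

Note to self: take the partners one at a time. The chlorine-bearing molecule is chloroketene, `O=[C:2]=[CH:8]Cl`. Its C2 is the carbonyl carbon, double-bonded to its oxygen on one side and to C8 on the other. C8 is the outer carbon and carries chlorine and one hydrogen. The other molecule is ethylmethylketene, `CC[C:3](C)=[C:1]=O`. Here C1 is the carbonyl carbon, double-bonded to its oxygen and to C3. C3 is the outer carbon and carries a methyl group and an ethyl group, with no hydrogen on it.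

Careful with the pairing when redrawing this. C8-C1 is a new bond from the outer carbon of chloroketene to the carbonyl carbon of ethylmethylketene. C2-C3 is a new bond from the carbonyl carbon of chloroketene to the outer carbon of ethylmethylketene. The two carbonyl carbons end up unbonded to each other, and the two outer carbons likewise. Both carbon-oxygen double bonds are drawn on each side of the arrow, and every atom of the two molecules ends up in the one product.

That product is `CC[C@:3]1(C)[C:1](=O)[C@@H:8](Cl)[C:2]1=O`. New in it is a four-membered all-carbon ring, running C3, C2, C8, C1 and back to C3. C1 and C2 are now ring ketone carbons, C8 bears chlorine and hydrogen, and C3 is a quaternary carbon with its methyl and ethyl groups. The drawing fixes the configuration at C3 and at C8.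

Counted from the separated molecules; in this class two molecules meet at the saddle point; all at B3LYP-D3(BJ)/def2-SVP in the gas phase, the geometries and harmonic frequencies too. Vibrations keep half a quantum each even at absolute zero: the zero-point energy; its change on the way to the saddle point goes into the barrier. This reaction's barrier: 17.9 kcal/mol in electronic energy, 18.7 kcal/mol with zero-point energy; the correction is +0.8 kcal/mol. 99 reactions counted for the class: a median correction of +1.2 kcal/mol, four in five between +0.7 kcal/mol and +1.7 kcal/mol. Adding 1.2 kcal/mol to the electronic barrier of each of these reactions gave the one with zero-point energy to within 0.5 kcal/mol in at least four cases in five: the margin to keep. Here: 19.1 kcal/mol by the sum, 18.7 kcal/mol by the calculation: 0.4 kcal/mol apart, inside the margin.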